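Five atoms make up the ring in which the bonds change here, and two molecules bring them. One is `CC/[CH:1]=[N+:4](/C)[CH2-:6]`: C1 carries the ethyl group and is drawn double-bonded to N4, N4 carries a methyl group and a formal plus charge, and C6 is a methylene end with a formal minus charge, bonded to N4. The other is `C[C:8]#[C:3]CO`: a triple bond between C8 and C3, with a methyl group on C8 and a hydroxymethyl group on C3.

C1 and C6 are the open ends of the one molecule, C8 and C3 the ends of the other. Each end of the one has to find an end of the other, and that can be done in two ways.

Path 1 pairs C1 with C8 and C6 with C3: `CC/[CH:1]=[N+:4](/C)[CH2-:6].C[C:8]#[C:3]CO>>CC[C@@H:1]1[N:4](C)[CH2:6][C:3](CO)=[C:8]1C`. Here C1-C8 and C6-C3 form, and the product `CC[C@H:1]1[C:8](C)=[C:3](CO)[CH2:6][N:4]1C` has the methyl-bearing ring carbon bonded to C1. Path 2 swaps the pairs: `CC/[CH:1]=[N+:4](/C)[CH2-:6].C[C:8]#[C:3]CO>>CC[C@@H:1]1[N:4](C)[CH2:6][C:8](C)=[C:3]1CO`. Here C1-C3 and C6-C8 form, and the product `CC[C@H:1]1[C:3](CO)=[C:8](C)[CH2:6][N:4]1C` has the hydroxymethyl-bearing ring carbon bonded to C1.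

On either path C1-N4 drops to a single bond, and the carbon-carbon triple bond drops to a double bond. Each drawn product has a ring of five atoms, C1, N4, C6, C3 and C8, with no formal charge left on nitrogen. The ethyl group, both methyl groups and the hydroxymethyl group stay outside the ring. Nothing is lost from either molecule: every atom of both ends up in the product.

Open questions. How far have the two new bonds come at each transition state, and does one of them run ahead of the other? How high is each barrier? Do the paths part in their charges on C3 and C8, and in their reaction energies?

Start with path 1. Its transition state shows 2.49 Å for C1-C8 and 2.51 Å for C6-C3 at the transition state of path 1. Path 2, same question: its transition state has 2.51 Å for C1-C3 and 2.48 Å for C6-C8 at the transition state of path 2.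

A note for my later self on what the words about bond progress and charge rest on: charges are IAO charges and bond orders are Wiberg bond orders in the IAO basis, at B3LYP-D3(BJ)/def2-SVP. Is one new bond in front on path 1? C1-C8 and C6-C3 are about equally far along at the transition state of path 1. And on path 2? C6-C8 and C1-C3 are about equally far along at the transition state of path 2. Where do these structures stand between the two ends of the path? The transition state is early in both paths.

Now the energies, with the conventions fixed once: here the level is ωB97M-V/def2-TZVP//B3LYP-D3(BJ)/def2-SVP in the gas phase, energies are told in electronic energy and a barrier is measured from the separated molecules, save where something else is named. Each path has its barrier, and the two go side by side: the barrier in electronic energy above the separated molecules at ωB97M-V/def2-TZVP//B3LYP-D3(BJ)/def2-SVP in the gas phase on path 2, 2.2 kcal/mol, and that on path 1, 2.1 kcal/mol, are about the same. As one gap, the barrier in electronic energy above the separated molecules at ωB97M-V/def2-TZVP//B3LYP-D3(BJ)/def2-SVP in the gas phase of path 1 and that of path 2 lie 0.1 kcal/mol apart, which counts as about the same. Path 1 and path 2 lie too close to name a winner.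

What about the charges at the two transition states? The two paths are about the same in the charge on C1 and the charge on C6, all at the transition state. The carbon with the methyl group is C8 on both paths, the one with the hydroxymethyl group is C3. Path 1 has -0.09 e on C8 at the transition state of path 1 and -0.12 e on C3; path 2 has -0.08 e on C8 at the transition state of path 2 and -0.13 e on C3.

Now the product side, with its two placements of the groups on the ring. The reaction energy in electronic energy between the separate, relaxed molecules of the two sides at ωB97M-V/def2-TZVP//B3LYP-D3(BJ)/def2-SVP in the gas phase on path 1, -85.9 kcal/mol, is lower than that on path 2, -84.5 kcal/mol.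

One last look at the two transition states: the barrier in electronic energy above the separated molecules at B3LYP-D3(BJ)/def2-SVP in the gas phase on path 2, -0.8 kcal/mol, and that on path 1, -0.9 kcal/mol, are about the same.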